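In `Fc1c(F)c(F)c([C:9]#[N+:2][CH2-:6])c(F)c1F.CCN(C)[C:8]#[N:7]>>CCN(C)[C:8]1=[N:7][CH2:6][N:2]=[C:9]1c1c(F)c(F)c(F)c(F)c1F`, two bonds have to be made, C9-C8 and C6-N7, and none has to be broken. As drawn, from left to right, this step is a 1,3-dipolar cycloaddition of a nitrile ylide to a cyano group. The left side holds two molecules. One is the nitrile ylide, a chain of three atoms in which C6, a methylene carbon, bears the formal negative charge, N2 bears the formal positive charge, and C9 is the carbon at the other end, triple-bonded to N2. C9 carries a pentafluorophenyl ring, with fluorine on all five free positions of the benzene ring. The other molecule has a cyano group with C8 as its carbon and N7 as its terminal nitrogen; C8 is attached to an amine nitrogen that carries an ethyl and a methyl group. The right side holds a single molecule, in which the two new bonds close a five-membered ring of three carbons and two nitrogens. C9-C8 links the aryl-bearing carbon of the ylide to the amine-bearing carbon of the cyano group, and C6-N7 links the methylene carbon to the terminal nitrogen of the cyano group. C8-N7, a triple bond on the left, is a double bond on the right. The triple bond of the ylide is also a double bond on the right, inside the ring. The product is drawn with no formal charges at C6 or N2. A single level serves throughout, B3LYP-D3(BJ)/def2-SVP in the gas phase, for geometries and harmonic frequencies too; both reaction energies are taken between the separate, relaxed molecules of the two sides, the reactant side's energy being taken off the product side's; the class is one in which two molecules become one. The correction of this step is +5.3 kcal/mol: its reaction energy is -68.0 kcal/mol in electronic energy and -62.7 kcal/mol with zero-point energy. Joining two molecules into one turns part of their free motion into vibrations; each vibration holds zero-point energy even at absolute zero, and the product side carries more of that energy: the surplus is the correction. Over 30,156 computed steps of every class in which two molecules become one (up to 28 non-hydrogen atoms), the correction has a median of +4.5 kcal/mol, and four in five lie between +3.4 kcal/mol and +5.6 kcal/mol; where no class is known, the rule by the count of molecules serves: add 4.5 kcal/mol to the electronic reaction energy and keep a margin of 1.1 kcal/mol. That margin comes from the classes counted, most of them cycloadditions, and holds less often outside them. For the 54 steps counted in this class alone the correction has a median of +5.3 kcal/mol and spans +5.0 kcal/mol to +5.9 kcal/mol in four cases of five; this step's own correction lies inside that range. The reaction energy with zero-point energy of a further step of this class is estimated as its electronic reaction energy plus 5.3 kcal/mol, the margin being 0.6 kcal/mol, and at least four in five of the counted corrections lie that near the median; such a margin covers the correction alone and says nothing of how accurate either reaction energy is. Here the rule by the count of molecules yields -63.5 kcal/mol and the calculation -62.7 kcal/mol: a gap of 0.8 kcal/mol, inside that rule's margin of 1.1 kcal/mol. With the class's median, -68.0 kcal/mol plus 5.3 kcal/mol, the estimate for this step, -62.7 kcal/mol, meets the computed value to the tenth; here the class's rule comes nearer.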